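`CC[N:6]=[N+:9]=[N-:5].CC(=O)OCC[C:2]#[CH:1]>>CC[n:6]1[n:9][n:5][cH:1][c:2]1CCOC(C)=O`

`CC[N:6]=[N+:9]=[N-:5].COC(=O)OC[C:2]#[CH:1]>>CC[n:6]1[n:9][n:5][cH:1][c:2]1COC(=O)OC`

Taken from left to right as drawn, the one reaction is a 1,3-dipolar cycloaddition of an azide to an alkyne and so is the other.

Both reactions start from the same ethyl azide, with the nitrogen chain N6, N9, N5 and the ethyl group on N6. Beside it, on the left-hand side of the acetoxymethyl member, stands a terminal alkyne with its hydrogen on C1 and, on C2, a methylene carbon carrying the acetoxymethyl group. The left-hand side of the methoxycarbonyloxy member has a terminal alkyne too, and there the methylene carbon on C2 carries the methoxycarbonyloxy group. The right-hand side of each member is one molecule built around a five-membered triazole ring. It has two bonds that the left-hand side lacks, the same pair in both members: N6-C2 and N5-C1. Neither reaction breaks a bond outright: C2-C1, a triple bond on the left, and N9-N5 both remain as bonds of the ring. On the right, the ethyl group stands on N6 and the side chain on C2, its neighbour in the ring. The one group that changes is acetoxymethyl in one member, methoxycarbonyloxy in the other. On both sides of each reaction it is bound to the methylene carbon, and that carbon is bound to C2. The group therefore sits further off from the atoms whose bonds change, with one carbon between it and C2.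

Both reaction energies are defined alike: the difference between the separate, relaxed molecules of the two sides, with the left-hand side subtracted; only the level changes; the reaction energies stay electronic and in the gas phase; lower means more negative or less positive, and a lower member is named only where the two differ by more than 1.0 kcal/mol; the four numbers rest on the structures optimised at B3LYP-D3(BJ)/def2-SVP.

At M06-2X/def2-TZVP the reaction energy of the acetoxymethyl member is -73.5 kcal/mol and that of the methoxycarbonyloxy member -74.9 kcal/mol; the methoxycarbonyloxy member's reaction energy is the lower of the two, by 1.4 kcal/mol.

At ωB97M-V/def2-TZVP the acetoxymethyl member shows a reaction energy of -76.9 kcal/mol, the methoxycarbonyloxy member one of -78.2 kcal/mol: the methoxycarbonyloxy member is lower in reaction energy by 1.3 kcal/mol.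

On paper, the methoxycarbonyloxy member's reaction forwards and the acetoxymethyl member's backwards add up to an exchange, whose energy is the methoxycarbonyloxy member's reaction energy less the acetoxymethyl member's.

On going from M06-2X/def2-TZVP to ωB97M-V/def2-TZVP the reaction energy of the acetoxymethyl member shifts by -3.4 kcal/mol, the one of the methoxycarbonyloxy member by -3.3 kcal/mol; with its sign, the difference is -1.4 kcal/mol before and -1.3 kcal/mol after the change, 0.1 kcal/mol apart.

For 420 pairs from 327 reactions of the class, a pair's difference changes by a median of 0.2 kcal/mol, against 3.4 kcal/mol for a reaction energy alone, both as sizes; in eight pairs out of ten the change is 0.4 kcal/mol or less; ranking is possible at M06-2X/def2-TZVP for 291 pairs: at ωB97M-V/def2-TZVP the ranking comes out the same in 268, opposite in none, too close to call in 23; this pair is part of that count.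

If a further pair from the class is to be judged, take the difference as it stands at M06-2X/def2-TZVP and use that value at ωB97M-V/def2-TZVP: eight pairs out of ten stay within 0.4 kcal/mol; in 268 of the 291 ranked pairs the lower member stays the same; the 0.2 kcal/mol of a difference compares with 3.4 kcal/mol for a reaction energy on its own: at least double; the 0.4 kcal/mol reflects how the differences scatter, not how accurate either level is.

This pair: a change of 0.1 kcal/mol in the difference, within the 0.4 kcal/mol that covers eight pairs in ten; the methoxycarbonyloxy member stays the lower member, at M06-2X/def2-TZVP and at ωB97M-V/def2-TZVP.

How often such an estimate holds was counted on some computed cases of the class; for further cases it may hold less often.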